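`C[N+:8]([C-:9](c1ccccc1F)[CH:5]=[CH2:4])=[CH2:7]`

You have one thing to look at today: the group on C9. In one member it is 2-fluorophenyl, in the other 4-(trifluoromethyl)phenyl, and every other atom stays as drawn. Here is the 2-fluorophenyl member: `C[N+:8]([C-:9](c1ccccc1F)[CH:5]=[CH2:4])=[CH2:7]>>C[N:8]1[C:9](c2ccccc2F)=[CH:5][CH2:4][CH2:7]1`. Here is the 4-(trifluoromethyl)phenyl member: `C[N+:8]([C-:9](c1ccc(C(F)(F)F)cc1)[CH:5]=[CH2:4])=[CH2:7]>>C[N:8]1[C:9](c2ccc(C(F)(F)F)cc2)=[CH:5][CH2:4][CH2:7]1`.

What must happen in each? Read the structures and you find four bonds that change. C7-C4 forms, a new bond between the two methylene ends. C9-C5 rises to a double bond. N8-C7 drops to a single bond, and C5-C4 drops to a single bond as well. The product you end up with holds a five-membered ring.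

Where does the varied group sit? Directly on C9, a reacting atom and one end of C9-C5. C5 and N8 are bonded to C9, and C4 and C7 are bonded to those in turn. So two questions are open for you. Does swapping the group on C9 touch the barrier at all? And does it reach the new bond, one atom further out on each side?

Take the barrier now. Unless something else is named, an energy here is an electronic energy at ωB97M-V/def2-TZVP on geometries from B3LYP-D3(BJ)/def2-SVP in the gas phase, and a barrier is counted from the reactant at its lowest located minimum. For this pair, from the 2-fluorophenyl member to the 4-(trifluoromethyl)phenyl member the barrier in electronic energy above the reactant at its lowest located minimum at ωB97M-V/def2-TZVP//B3LYP-D3(BJ)/def2-SVP in the gas phase goes down by 1.5 kcal/mol, from 10.6 kcal/mol to 9.1 kcal/mol.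

Now turn to the two transition states, and you judge them for yourself. How long is the new bond at each? C7-C4 at the transition state of the 2-fluorophenyl member, 2.45 Å, and that bond at the transition state of the 4-(trifluoromethyl)phenyl member, 2.45 Å, are about the same.

How far along is each member at that point? The bond orders are of Wiberg's kind, in the IAO basis, at B3LYP-D3(BJ)/def2-SVP. The transition state is early in both members.

Where does the step end, once the ring is closed? Here, the reaction energy in electronic energy between the separate, relaxed molecules of the two sides at ωB97M-V/def2-TZVP//B3LYP-D3(BJ)/def2-SVP in the gas phase for the 2-fluorophenyl member, -44.7 kcal/mol, is higher than that for the 4-(trifluoromethyl)phenyl member, -46.3 kcal/mol.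

Now set one further pair beside the two barriers you began with: the barrier in electronic energy above the reactant at its lowest located minimum at B3LYP-D3(BJ)/def2-SVP in the gas phase for the 2-fluorophenyl member, 12.0 kcal/mol, is higher than that for the 4-(trifluoromethyl)phenyl member, 10.8 kcal/mol.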